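`CCC(=O)C(C)(C)[c:9]1[n:3][s:5][c:7](=O)[o:8]1>>CCC(=O)C(C)(C)[C:9]#[N+:3][S-:5].O=[C:7]=[O:8]`

`CC(C)(C1CCCC1)[c:9]1[n:3][s:5][c:7](=O)[o:8]1>>CC(C)(C1CCCC1)[C:9]#[N+:3][S-:5].O=[C:7]=[O:8]`

One class holds both reactions shown: taken from left to right as drawn, either one is a loss of carbon dioxide from a 1,3,4-oxathiazol-2-one to a nitrile sulfide.

In both reactions the five-membered ring of C9, N3, S5, C7 and O8 carries a carbonyl oxygen on C7 and, on C9, a quaternary carbon with two methyl groups. The left-hand side of each reaction is this single ring compound; the right-hand side is two molecules, an open-chain nitrile sulfide and carbon dioxide. Two ring bonds are gone on the right-hand side, C9-O8 and S5-C7, and the ring is opened into these two fragments. No bond joins two atoms that were unbonded on the left-hand side. C7-O8 rises to a double bond, and C7, O8 and the carbonyl oxygen make up the carbon dioxide. C9-N3 is a triple bond on the right-hand side, where N3 carries a formal positive charge and the terminal S5 a formal negative charge. The changed group is the third substituent on the quaternary carbon: a propanoyl group in the propanoyl member, a cyclopentyl ring in the cyclopentyl member. On both sides of each reaction this group stands on that quaternary carbon, which is bonded to C9. It lies on no atom whose bonds change, one carbon away from C9.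

The four numbers rest on the structures optimised at B3LYP-D3(BJ)/def2-SVP; only the level changes; the reaction energies stay electronic and in the gas phase; one definition serves both members: right-hand side less left-hand side, taken between the separate, relaxed molecules of the two sides; two reaction energies within 1.0 kcal/mol of each other are too close to call; otherwise the more negative one is named as the lower. At B3LYP-D3(BJ)/def2-SVP, 16.4 kcal/mol is computed as the reaction energy of the propanoyl member, 14.1 kcal/mol as that of the cyclopentyl member; the two differ by 2.3 kcal/mol, with the cyclopentyl member the lower. At ωB97M-V/def2-TZVP the reaction energy of the propanoyl member is 22.1 kcal/mol and that of the cyclopentyl member 19.7 kcal/mol, so that the cyclopentyl member lies 2.4 kcal/mol lower. The difference, the cyclopentyl member's reaction energy less the propanoyl member's, is what a formal exchange would cost or give: the cyclopentyl member's reaction forwards together with the propanoyl member's backwards. As the level changes, the propanoyl member's reaction energy shifts by +5.7 kcal/mol, the cyclopentyl member's by +5.6 kcal/mol: the difference goes from -2.3 kcal/mol to -2.4 kcal/mol, a change of 0.1 kcal/mol. The count for this class covers 189 pairs built from 157 reactions: a reaction energy shifts by 7.4 kcal/mol in the median, a difference by 0.3 kcal/mol (sizes only); eight in ten differences change by 0.7 kcal/mol at most; for the 50 pairs that can be ranked at B3LYP-D3(BJ)/def2-SVP, the ranking at ωB97M-V/def2-TZVP is the same in 40, reversed in none and too close to call in 10; this pair was itself counted. Looking ahead to the next pair of this class, carry the difference at B3LYP-D3(BJ)/def2-SVP over unchanged; eight times out of ten the difference at ωB97M-V/def2-TZVP lies within 0.7 kcal/mol of that; in 40 of the 50 ranked pairs the lower member stays the same; for a single reaction energy the median shift is 7.4 kcal/mol, two times the difference's 0.3 kcal/mol or more; the counts compare one setting with the other and give no verdict on either level. This pair: a change of 0.1 kcal/mol in the difference, within the 0.7 kcal/mol that covers eight pairs in ten; at B3LYP-D3(BJ)/def2-SVP as at ωB97M-V/def2-TZVP, the lower reaction energy belongs to the cyclopentyl member.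

How often such an estimate holds was counted on some computed cases of the class; for further cases it may hold less often.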